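`C[SiH:8](C)[CH2:9]/[CH:6]=[CH:4]/c1cccc(Cl)c1>>C[SiH:8](C)[C@@H:4](c1cccc(Cl)c1)[CH:6]=[CH2:9]`

`CC(C)(C)/[CH:4]=[CH:6]/[CH2:9][SiH:8](C)C>>CC(C)(C)[C@H:4]([SiH:8](C)C)[CH:6]=[CH2:9]`

Read from left to right, both reactions drawn here are of one class: each is a 1,3-silyl shift of an allylsilane.

The single change between the two structures is the group on C4: a 3-chlorophenyl ring in the 3-chlorophenyl member, a tert-butyl group in the tert-butyl member. The rest of the two reactants is identical. Note to self, read the skeleton off once: Si8 carries two methyl groups and a hydrogen and is bonded to the methylene carbon C9; C9 is bonded to C6; C6 is double-bonded to C4, and C4 carries one hydrogen and the changed group. In both members Si8-C4 forms and Si8-C9 breaks. C6-C4 drops to a single bond and C9-C6 rises to a double bond. The changed group stands on a reacting atom itself: C4 is the carbon that takes on the new bond to silicon. In the 3-chlorophenyl member the chlorine is further off, meta on the ring to the carbon attached to C4. Each product is a terminal alkene: C9 is a methylene end double-bonded to C6, and C4 is a stereocentre carrying hydrogen, Si8 with its two methyl groups, C6 and the changed group.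

The two barriers have one kind of zero: the reactant at its lowest located minimum; all barriers here are electronic energies in the gas phase; no structure is optimised anew for either level: the geometries are those of B3LYP-D3(BJ)/def2-SVP; gaps of 1.0 kcal/mol or less are left uncalled.

For the 3-chlorophenyl member the barrier at M06-2X/def2-TZVP is 45.6 kcal/mol, for the tert-butyl member it is 49.0 kcal/mol: the 3-chlorophenyl member has the lower one, by 3.4 kcal/mol.

The 3-chlorophenyl member comes to a barrier of 47.3 kcal/mol at ωB97M-V/def2-TZVP, the tert-butyl member to one of 49.9 kcal/mol: the 3-chlorophenyl member has the lower one, by 2.6 kcal/mol.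

Between M06-2X/def2-TZVP and ωB97M-V/def2-TZVP the two barriers move by +1.7 kcal/mol (the 3-chlorophenyl member) and +0.9 kcal/mol (the tert-butyl member): the gap (the tert-butyl member's barrier less the 3-chlorophenyl member's) goes from +3.4 kcal/mol to +2.6 kcal/mol and so moves by 0.8 kcal/mol.

With 245 pairs of 186 reactions of this class counted, a single barrier moves by a median of 1.4 kcal/mol, the gap of a pair by a median of 0.2 kcal/mol, signs left aside; eight of ten gaps keep within 0.6 kcal/mol; where the gap is called at M06-2X/def2-TZVP, in 153 pairs, the order holds at ωB97M-V/def2-TZVP in 140, turns in none and is too close to call in 13; this pair is among those counted.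

Turning to a further pair of the class, what the gap is at M06-2X/def2-TZVP serves as the estimate at ωB97M-V/def2-TZVP, and 0.6 kcal/mol is what eight of ten keep within; against a gap's 0.2 kcal/mol, a barrier's own median move is 1.4 kcal/mol: twice as much or more; how true either level is lies outside these numbers.

With 0.8 kcal/mol, the move of this pair's gap lies beyond the 0.6 kcal/mol that eight of ten keep; and the order stands: the lower barrier is the 3-chlorophenyl member's at M06-2X/def2-TZVP and at ωB97M-V/def2-TZVP.

How often such an estimate holds was counted on some computed cases of the class; for further cases it may hold less often.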